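On seeing `CCC(C)(O)CC(N)=O` beside `CCC(N)(O)CC(C)=O`, the forecaster pictured an ethyl group handed from one carbon to another while a proton crosses between two oxygens. The labelled reaction is `C[CH2:2][C:1](C)(C[C:9](N)=[O:3])[OH:5]>>C[CH2:2][C:9](N)(C[C:1](C)=[O:5])[OH:3]`. Read off the drawing, C1-C2 breaks and C2-C9 forms, and in the same step O5-H5 breaks and O3-H5 forms. C1-O5 rises to a double bond, and C9-O3 drops to a single bond.

What did that suggest about the height of the barrier? The forecaster reasoned that a primary alkyl carbon has nothing to offer a bridged arrangement, so its migration should be costly. It reasoned further that the amide carbon would be a reluctant place for a carbon to land. A step with no catalyst and no medium around it should therefore meet a high barrier, in the forecaster's view.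

What did it suggest about the look of the transition state? The forecaster argued that the product should lie above the reactant and that the transition state should therefore be late. The proton was expected to have passed the midpoint of its journey, so that its distance to O3 would be the shorter of the two and its distance to O5 the longer.

A sceptic asks what has to be known before any of this can be weighed. The geometry of the saddle point comes before any energy. Is it a true saddle point at all? The optimised structure carries a single imaginary frequency of 592i cm-1, and the reacting atoms form a ring of six atoms there. Which atoms move in that mode? Among the stretches, O5-H5 makes up 42% of the stretching of the four forming and breaking bonds in the imaginary mode, and O3-H5 makes up 12% of the stretching of the four forming and breaking bonds in the imaginary mode.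

Where does the proton stand? On the receiving side the calculation finds O3-H5 measuring 1.05 Å at the transition state, against O3-H5 measuring 0.97 Å at the product end of the path. For this distance, the blind forecast of 1.15 Å for O3-H5 at the transition state is 0.10 Å longer than the calculated value and counts as a hit. On the giving side the starting point is O5-H5 measuring 0.98 Å at the reactant end of the path, and the saddle point has O5-H5 measuring 1.46 Å at the transition state. The forecast of 1.30 Å for O5-H5 is 0.16 Å shorter than the calculated value.

And the two carbon-carbon distances? The saddle point shows C1-C2 measuring 2.30 Å and C2-C9 measuring 2.33 Å.

Distances alone leave open how much bonding remains, and that question needs a definition: by bond order is meant the Wiberg bond order in the IAO basis, by charge the IAO charge, at B3LYP-D3(BJ)/def2-SVP. In these terms, O5-H5 has made 75% of its change in bond order at the transition state, and O3-H5 has made 74% of its change in bond order. For the carbon pair, C1-C2 has made 68% of its change in bond order, whereas C2-C9 has made 31% of its change in bond order. Does the migrating carbon carry charge in between? The computed charges are -0.25 e on C2 at the reactant end of the path and -0.45 e on C2 at the transition state. How do the proton and the new carbon-carbon bond stand in sequence? Along the path O3-H5 changes before C2-C9, and the path runs in one stage. Over all four, on average the four forming and breaking bonds stand at 62% of their change in bond order at the transition state. On the position of the saddle point, the blind forecast that the transition state would be late holds: this is a late transition state.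

Now the energies, which need a convention: what follows is electronic energy at ωB97M-V/def2-TZVP on geometries from B3LYP-D3(BJ)/def2-SVP in the gas phase wherever nothing else is named, with each barrier counted from the minimum at the reactant end of the path. How do the two ends of the path compare? The computed structures yield a reaction energy in electronic energy between the minima at the two ends of the path at ωB97M-V/def2-TZVP//B3LYP-D3(BJ)/def2-SVP in the gas phase that comes to 17.1 kcal/mol. Does the height depend on the functional? The geometry level itself has a barrier of 70.5 kcal/mol in electronic energy above the minimum at the reactant end of the path at B3LYP-D3(BJ)/def2-SVP in the gas phase. A second functional returns a barrier of 77.6 kcal/mol in electronic energy above the minimum at the reactant end of the path at M06-2X/def2-TZVP//B3LYP-D3(BJ)/def2-SVP in the gas phase. A third functional brings a barrier of 77.5 kcal/mol in electronic energy above the minimum at the reactant end of the path at ωB97M-V/def2-TZVP//B3LYP-D3(BJ)/def2-SVP in the gas phase. As to that height, the blind forecast of 50.0 kcal/mol for the barrier in electronic energy above the minimum at the reactant end of the path at ωB97M-V/def2-TZVP//B3LYP-D3(BJ)/def2-SVP in the gas phase lies 27.5 kcal/mol under the calculated value.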